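Bonds to break in `C[N:7]1[C:1](=O)[CH2:3][C@@H:2]1c1ccncc1>>C[N:7]=[C:1]=O.c1cc([CH:2]=[CH2:3])ccn1`: C3-C1 and C2-N7, with no pair of atoms newly joined on the right. The step drawn here, read from left to right, is a [2+2] cycloreversion of a beta-lactam to an alkene and an isocyanate.

Left side: one molecule, `C[N:7]1[C:1](=O)[CH2:3][C@@H:2]1c1ccncc1`, with a four-membered ring running N7, C1, C3, C2 and back to N7. C1 is the carbonyl carbon of the lactam, its oxygen outside the ring. N7 carries a methyl group. C3 is a methylene carbon with two hydrogens. C2 carries one hydrogen and a pyridine ring, attached through the ring carbon para to the pyridine nitrogen, and it is the stereocentre of the reactant.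

Right side: two molecules. `C[N:7]=[C:1]=O` is methyl isocyanate, built from N7 with its methyl group, C1 and the carbonyl oxygen. `[CH2:3]=[CH:2]c1ccncc1` is a vinylpyridine, built from C2, C3 and the pyridine ring, with C2 as the vinyl carbon on the ring and C3 as the methylene end. N7-C1 rises to a double bond, and C3-C2 rises to a double bond. C2 is no stereocentre on this side: it bears one hydrogen, the pyridine ring and the double bond to C3.

By reaction energy is meant the difference between the separate, relaxed molecules of the two sides; only the level of the energy changes: the geometries are those of B3LYP-D3(BJ)/def2-SVP; the energies are electronic, in the gas phase. For this step the calculation gives a reaction energy of 15.5 kcal/mol at M06-2X/def2-TZVP and of 18.6 kcal/mol at ωB97M-V/def2-TZVP; the shift is +3.1 kcal/mol. In this class, with 46 steps counted, shifts run from +1.6 kcal/mol to +3.2 kcal/mol in eight cases of ten, with a median of +2.5 kcal/mol; this step, one of those counted, lies inside that span. For a further step of this class, the estimate of the reaction energy at ωB97M-V/def2-TZVP is the value at M06-2X/def2-TZVP plus 2.5 kcal/mol; the margin is 0.9 kcal/mol, as far as that span reaches from the median; the margin is on the shift between the two levels alone, not on how accurate either level is. This step by the rule: 15.5 kcal/mol plus 2.5 kcal/mol comes to 18.0 kcal/mol; the value computed at ωB97M-V/def2-TZVP is 18.6 kcal/mol, 0.6 kcal/mol away, inside the margin.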